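`CC(C)(c1cccc(Cl)c1)[C:5]#[CH:1].C[S:6][OH:3]>>CC(C)(c1cccc(Cl)c1)/[CH:5]=[CH:1]/[S@:6](C)=[O:3]`

`CC(C)(OC(F)(F)F)[C:5]#[CH:1].C[S:6][OH:3]>>CC(C)(OC(F)(F)F)/[CH:5]=[CH:1]/[S@:6](C)=[O:3]`

Read from left to right, both reactions drawn here are of one class: each is a syn addition of a sulfenic acid to an alkyne over five centres, giving the vinyl sulfoxide.

Same in both: the partner `C[S:6][OH:3]`, with a methyl group on S6, S6 bonded to O3, and O3 carrying H3. Same too: the alkyne end. C1 is the terminal carbon and keeps its own hydrogen; C5 is the internal alkyne carbon. Bond changes, alike for both reactions: C5-H3 forms, C1-S6 forms, O3-H3 breaks. C5-C1 is drawn triple in the alkyne and double in the product, and the sulfur-oxygen bond is drawn single in the acid and double in the product.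

C5 is bonded to a carbon that carries two methyl groups in both reactions. The fourth substituent on that carbon is the one change. In the 3-chlorophenyl member it is a benzene ring with chlorine meta to the point of attachment; in the trifluoromethoxy member it is an oxygen bearing a trifluoromethyl group, with that oxygen bonded directly to the carbon. That carbon takes part in no bond change, and it separates the changed group from C5.

Each product is a vinyl sulfoxide. S6 carries the methyl group and O3 and sits on C1; C5 carries the former H3 and the carbon with the changed group. The double bond is drawn trans, with S6 and that carbon on opposite sides, and S6 is drawn as a stereocentre.

No lower barrier is named where the two lie within 1.0 kcal/mol; both members' barriers are counted from the separated molecules; no structure is optimised anew for the other kind of energy: geometries and harmonic frequencies are those of B3LYP-D3(BJ)/def2-SVP; the level B3LYP-D3(BJ)/def2-SVP and the gas phase apply to every barrier here; for the free energies every molecule counts as an ideal gas at 1 atm and 298.15 K; the free energy, unlike the electronic energy, counts that two separate molecules give up free motion to reach one saddle point.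

In electronic energy the barrier is 8.5 kcal/mol for the 3-chlorophenyl member and 5.4 kcal/mol for the trifluoromethoxy member, a gap of 3.1 kcal/mol with the trifluoromethoxy member as the lower.

In free energy, the 3-chlorophenyl member has a barrier of 19.4 kcal/mol and the trifluoromethoxy member one of 16.7 kcal/mol; the trifluoromethoxy member's is the lower by 2.7 kcal/mol.

With the change of the kind of energy the 3-chlorophenyl member's barrier moves by +10.9 kcal/mol and the trifluoromethoxy member's by +11.3 kcal/mol; the gap between the two, counted as the trifluoromethoxy member's barrier less the 3-chlorophenyl member's, changes from -3.1 kcal/mol to -2.7 kcal/mol, by 0.4 kcal/mol.

Taking the counted pairs of the class together, 274 pairs of 197 reactions, the sizes of the moves have these medians: 10.3 kcal/mol for a barrier, 0.3 kcal/mol for a gap; for eight of ten gaps the move is 0.7 kcal/mol or less; of the 119 pairs whose gap is called in electronic energy, the order in free energy is the same in 101, the reverse in none and too close to call in 18; the count takes in this pair too.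

For a further pair of this class, the gap in electronic energy carries over to free energy as it is, within 0.7 kcal/mol in eight cases of ten; a single barrier is another matter: its median move, 10.3 kcal/mol, is at least twice the gap's, 0.3 kcal/mol; what is counted is what the change of the kind of energy does to a pair's gap, not the error of the harmonic treatment.

For this pair the gap's move is 0.4 kcal/mol: within the 0.7 kcal/mol that covers eight cases of ten; the pair's order holds: the trifluoromethoxy member has the lower barrier in electronic energy and in free energy.

How often such an estimate holds was counted on some computed cases of the class; for further cases it may hold less often.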